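A: Start with the ring in `C[C:6]1=[CH:1][C@@H:3](OC(F)(F)F)[O:5]1`. It has four atoms: C6, C1, C3 and O5. A methyl group sits on C6, C1 carries one hydrogen, and C3 carries one hydrogen and the trifluoromethoxy group. O5 links C3 back to C6.

B: So the trifluoromethoxy oxygen stands on a ring carbon that already holds O5?

A: Yes, C3 bears two oxygens, and C6, on the other side of O5, bears the methyl group. The double bond of the ring joins C6 and C1.

B: And what is the step as drawn?

A: It runs `C[C:6]1=[CH:1][C@@H:3](OC(F)(F)F)[O:5]1>>C[C:6](/[CH:1]=[CH:3]/OC(F)(F)F)=[O:5]`. The four-membered ring is gone on the right-hand side. The methyl group stands on a carbonyl carbon, C6, with O5 as its oxygen, and the trifluoromethoxy group stands on C3, which is joined to C1 by a double bond.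

B: Bond by bond, what has to change?

A: O5-C3 breaks. O5-C6 rises to a double bond. C1-C3 rises to a double bond. C6-C1 drops to a single bond.

A: As drawn, from left to right, this step is a four-electron ring opening of a 2H-oxete.

B: Which of those bonds do we follow along the path?

A: O5-C3, the one bond that breaks as drawn.

B: What are the terms of the count?

A: The bond orders are of Wiberg's kind, in the IAO basis and the charges are IAO charges. What follows is electronic energy at B3LYP-D3(BJ)/def2-SVP in the gas phase wherever nothing else is named, with each barrier counted from the minimum at the reactant end of the path.

B: Where does the transition state lie?

A: The transition state lies at 54% of the stretch of the path in which the bonds change. Judged by how far the bond changes have come, the transition state is central. The path has a single stage.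

B: What do O5 and C3 show at that point?

A: There the bond to look at is O5-C3: at 54% of the stretch of the path in which the bonds change the electronic energy at B3LYP-D3(BJ)/def2-SVP in the gas phase is 17.9 kcal/mol above the minimum at the reactant end of the path, with O5-C3 at 1.96 Å (bond order 0.48).

B: How high is the barrier?

A: The calculation gives a barrier of 17.9 kcal/mol in electronic energy above the minimum at the reactant end of the path at B3LYP-D3(BJ)/def2-SVP in the gas phase, with a barrier of 20.7 kcal/mol in electronic energy above the minimum at the reactant end of the path at ωB97M-V/def2-TZVP//B3LYP-D3(BJ)/def2-SVP in the gas phase beside it.

B: And beyond the saddle point?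

A: Then O5-C3 once more: at 96% of the stretch of the path in which the bonds change the electronic energy at B3LYP-D3(BJ)/def2-SVP in the gas phase is 7.2 kcal/mol above the minimum at the reactant end of the path, with O5-C3 at 2.28 Å (bond order 0.11). The point at 96% of that stretch is not the path's end: its energy stands 32.6 kcal/mol above the minimum at the product end of the path. The whole step comes with a reaction energy in electronic energy between the minima at the two ends of the path at B3LYP-D3(BJ)/def2-SVP in the gas phase that comes to -25.4 kcal/mol.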